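`[CH:6]#[N+:8][NH-:7].C1COC([C:5]#[N:2])O1`

The ring to keep in mind here has five atoms, C6, N8, N7, C5 and N2, and the transition state of this step is built on it. The reaction as drawn: `[CH:6]#[N+:8][NH-:7].C1COC([C:5]#[N:2])O1>>C1COC([c:5]2[nH:7][n:8][cH:6][n:2]2)O1`. On the left, `[CH:6]#[N+:8][NH-:7]` is a chain of three heavy atoms: C6 carries one hydrogen and is triply bonded to N8, N8 holds the formal plus charge, and N7, joined to N8, carries one hydrogen and the formal minus charge. The partner `C1COC([C:5]#[N:2])O1` has the cyano group, C5 triply bonded to N2, and C5 is attached to the ring carbon between the two oxygens. The step drawn here, read from left to right, is a 1,3-dipolar cycloaddition of a nitrile imine to a nitrile.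

Reading off the drawing, two bonds form: C6-N2 and N7-C5. That joins the two ends of the chain, C6 and N7, to the two atoms of the cyano group, N2 and C5, and the ring closes. The right side, `C1COC([c:5]2[nH:7][n:8][cH:6][n:2]2)O1`, shows that ring with N7 still bearing its hydrogen, C6 still bearing its own, and C5 attached to the ring with the two oxygens, which is drawn alike on both sides. N8 and N7 stay joined on both sides. C6-N8 and N2-C5 are triple on the left and ring bonds on the right.

For the walk along the path, I fix the conventions here: barriers are counted from the complex of the two partners; unless something else is named they are given in electronic energy, in the gas phase, at B3LYP-D3(BJ)/def2-SVP. One more convention: by bond order is meant the Wiberg bond order in the IAO basis, by charge the IAO charge.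

Look at the two pairs that end up bonded, C6 with N2 and N7 with C5. 4% into the stretch of the path in which the bonds change, the electronic energy at B3LYP-D3(BJ)/def2-SVP in the gas phase stands at 7.2 kcal/mol above the complex of the two partners; C6-N2 is 2.50 Å long (bond order 0.08), N7-C5 is 2.45 Å long (0.09).

Where does the transition state lie? The transition state lies at 29% of the stretch of the path in which the bonds change. How high does it stand? It comes with a barrier of 10.9 kcal/mol in electronic energy above the complex of the two partners at B3LYP-D3(BJ)/def2-SVP in the gas phase. Beside it stands a barrier of 11.3 kcal/mol in electronic energy above the complex of the two partners at ωB97M-V/def2-TZVP//B3LYP-D3(BJ)/def2-SVP in the gas phase. How far have the bond changes come there? Judged by how far the bond changes have come at the transition state, 19% on average (under 40% early, over 60% late), the transition state is early; the per cent of the stretch says where it lies on the way, which is another measure. Which of N7-C5 and C6-N2 has come further at that point? At the transition state, N7-C5 and C6-N2 are about equally far along.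

And along the whole stretch, do C6-N2 and N7-C5 change together or one after the other? Along the path C6-N2 and N7-C5 change together. Bond by bond, C6-N2 is half changed at 58% of the stretch of the path in which the bonds change, and N7-C5 is half changed at 59% of that stretch. The path has a single stage.

Back to C6-N2 and N7-C5 once more. 98% into the stretch of the path in which the bonds change, the electronic energy at B3LYP-D3(BJ)/def2-SVP in the gas phase stands at 66.5 kcal/mol below the complex of the two partners; C6-N2 is 1.42 Å long (bond order 1.24), N7-C5 is 1.42 Å long (1.20). At 98% of that stretch the path is not yet at its end: the energy there lies 12.7 kcal/mol above the minimum at the product end of the path. The whole path has a reaction energy in electronic energy between the minima at the two ends of the path at B3LYP-D3(BJ)/def2-SVP in the gas phase that comes to -79.2 kcal/mol.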